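`C/[N+:8]([CH2-:9])=[CH:1]/C.C/[CH:2]=[CH:6]/CO`

Notes to self, one step, read from the drawing. On the dipole side N8 sits in the middle: it carries a methyl group and the formal plus charge. One neighbour, C9, is a methylene end with the formal minus charge. The other neighbour, C1, is joined to N8 by the drawn double bond and carries a methyl group and one hydrogen. On the alkene side C2 and C6 share the double bond. C2 carries a methyl group and C6 a hydroxymethyl group, so the two alkene ends differ, and each of them also has one hydrogen.

The whole step as drawn: `C/[N+:8]([CH2-:9])=[CH:1]/C.C/[CH:2]=[CH:6]/CO>>C[N:8]1[CH2:9][C@@H:6](CO)[C@H:2](C)[C@@H:1]1C`. As drawn, from left to right, this step is a 1,3-dipolar cycloaddition of an azomethine ylide to an alkene.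

Each end of the dipole meets one end of the alkene: C1 meets C2, and C9 meets C6. Two bonds form, C1-C2 and C9-C6. C1-N8 drops to a single bond. C2-C6 drops to a single bond. The product as drawn is neutral and holds a five-membered ring. In it, C1 and C2 each keep their methyl group, C6 keeps its hydroxymethyl group, N8 keeps its methyl group, and C9 is a ring methylene. The drawn product has stereocentres at C1, C2 and C6.

Now for the calculation, with two conventions. The setting, unless another is named: electronic energy, B3LYP-D3(BJ)/def2-SVP, the gas phase, with a barrier measured from the complex of the two partners. By bond order is meant the Wiberg bond order in the IAO basis, by charge the IAO charge.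

The atoms to watch from the reactant end are C1, C2, C6 and C9. 2% into the stretch of the path in which the bonds change, the electronic energy at B3LYP-D3(BJ)/def2-SVP in the gas phase stands at 4.9 kcal/mol above the complex of the two partners; C1-C2 is 2.88 Å long (bond order 0.06), C9-C6 is 2.98 Å long (0.06).

Where does the transition state lie? The transition state lies at 46% of the stretch of the path in which the bonds change.

How high is that point? The calculation gives a barrier of 12.8 kcal/mol above the complex of the two partners, in electronic energy at B3LYP-D3(BJ)/def2-SVP in the gas phase. Beside it stands a barrier of 14.1 kcal/mol above the complex of the two partners, in electronic energy at ωB97M-V/def2-TZVP//B3LYP-D3(BJ)/def2-SVP in the gas phase.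

How far have the bond changes come there? Judged by how far the bond changes have come at the transition state, 29% on average (under 40% early, over 60% late), the transition state is early; the per cent of the stretch says where it lies on the way, which is another measure.

Do C1-C2 and C9-C6 change together or one after the other? Along the path C9-C6 and C1-C2 change together. C9-C6 and C1-C2 are about equally far along at the transition state. In terms of progress, C1-C2 reaches half of its change at 60% of the stretch of the path in which the bonds change, and C9-C6 reaches half of its change at 60% of that stretch. Along the path the bonds change in one stage.

Back to C1-C2 and C9-C6 once more. 75% into the stretch of the path in which the bonds change, the electronic energy at B3LYP-D3(BJ)/def2-SVP in the gas phase stands at 2.7 kcal/mol below the complex of the two partners; C1-C2 is 2.03 Å long (bond order 0.71), C9-C6 is 2.02 Å long (0.72). The point at 75% of that stretch is not the path's end: its energy stands 46.1 kcal/mol above the minimum at the product end of the path. The path has a reaction energy of -48.8 kcal/mol between the minima at the two ends of the path, in electronic energy at B3LYP-D3(BJ)/def2-SVP in the gas phase. For steps of this kind the more reliable ωB97M-V/def2-TZVP puts the reaction energy about 9 kcal/mol lower than B3LYP-D3(BJ)/def2-SVP does, which would make it about -58 kcal/mol for this step.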